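Question: for the fragmentation of `C=[CH:2][C@@H:5](O)[C@H:1](N)[CH:4]=O` into `N/C=C/O` and `C=CC=O`, how high is the barrier, how long are the changing bonds at the saddle point, and where on the way from reactant to products does that saddle point lie?

The forecaster thought at once of a shift of the formyl carbon joined to a fragmentation in a closed array of four carbon atoms. The drawn structures say which atoms these are. C4 is the formyl carbon and is bonded to C1, which bears the amino group. C1 is bonded to C5, which bears the hydroxyl group, and C5 carries the vinyl group through C2. On the way to the products the bond C4-C2 forms, C5-C2 breaks and C1-C4 breaks. The labelled reaction is `C=[CH:2][C@@H:5](O)[C@H:1](N)[CH:4]=O>>N/[CH:1]=[CH:5]/O.C=[CH:2][CH:4]=O`.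

The forecaster reasoned that orbital overlap in an array of this size would be poor, so the barrier should be high. It thought that the lone pairs of the amino and hydroxyl groups would support the developing double bond between C1 and C5. The forecaster argued that the carbonyl group on C4 would welcome the approach of the alkene carbon C2. It expected the conjugation in the aldehyde product and the two donor groups on the other product to help as well. These aids should bring the barrier down, the forecaster concluded, but could not remove the cost of the four-atom array. For the geometry, the forecaster pictured a nearly even exchange of bonds, in which the new bond C4-C2 should still be long while C5-C2 would already be considerably stretched. The forecaster judged that donor and acceptor groups would balance, and it expected the transition state to be central.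

Now to the optimised saddle point, in which the reacting atoms form a ring of four atoms. It is marked by a single imaginary frequency of 566i cm-1. The bond that joins the formyl carbon to the vinyl group comes out as C4-C2 measuring 1.68 Å at the transition state, against C4-C2 measuring 1.49 Å at the product end of the path. The blind forecast of 2.15 Å for C4-C2 at the transition state came out 0.47 Å too long. The link between the vinyl group and the carbinol carbon appears as C5-C2 measuring 2.07 Å, starting from C5-C2 measuring 1.50 Å at the reactant end of the path. For this distance, the blind forecast of 2.05 Å for C5-C2 at the transition state came out 0.02 Å too short, which counts as a hit. The third bond of the set has C1-C4 measuring 1.61 Å, and it began as C1-C4 measuring 1.52 Å at the reactant end of the path.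

How far has each bond come? A convention is needed here: by bond order is meant the Wiberg bond order in the IAO basis, by charge the IAO charge, at B3LYP-D3(BJ)/def2-SVP. In these terms C4-C2 stands at 70% of its change in bond order at the transition state, and C5-C2 stands at 65% of its change in bond order. By contrast, C1-C4 stands at 16% of its change in bond order. The calculation also finds that along the path C1-C4 lags behind C4-C2 and that along the path C5-C2 changes before C1-C4. The motion across the saddle point tells the same kind of thing bond by bond: C5-C2 makes up 51% of the stretching of the three forming and breaking bonds in the imaginary mode, C4-C2 makes up 38% of the stretching of the three forming and breaking bonds in the imaginary mode, and C1-C4 makes up 11% of the stretching of the three forming and breaking bonds in the imaginary mode. Over the whole set, on average the three forming and breaking bonds stand at 50% of their change in bond order at the transition state. As to the place of the saddle point, the blind forecast that the transition state would be central holds: the transition state is central.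

The energies remain. Their convention: the level is ωB97M-V/def2-TZVP//B3LYP-D3(BJ)/def2-SVP in the gas phase and the energies are given in electronic energy, unless something else is named; a barrier is counted from the minimum at the reactant end of the path. From end to end the step has a reaction energy of 19.8 kcal/mol in electronic energy between the minima at the two ends of the path at ωB97M-V/def2-TZVP//B3LYP-D3(BJ)/def2-SVP in the gas phase. The climb to the four-atom ring amounts to a barrier of 73.6 kcal/mol in electronic energy above the minimum at the reactant end of the path at ωB97M-V/def2-TZVP//B3LYP-D3(BJ)/def2-SVP in the gas phase. On this height, the blind forecast of 52.0 kcal/mol for the barrier in electronic energy above the minimum at the reactant end of the path at ωB97M-V/def2-TZVP//B3LYP-D3(BJ)/def2-SVP in the gas phase came out 21.6 kcal/mol too low.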